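In `O=Cc1cccc([C:5]#[N+:3][S-:2])c1.[CH:9]#[CH:4]>>O=Cc1cccc(-[c:5]2[n:3][s:2][cH:4][cH:9]2)c1` the bonds to be made are C5-C9 and S2-C4, and every pair of atoms bonded in the reactants stays bonded in the product. As drawn, from left to right, this step is a 1,3-dipolar cycloaddition of a nitrile sulfide to an alkyne.

One reactant, `O=Cc1cccc([C:5]#[N+:3][S-:2])c1`, is built on a benzene ring with two substituents. One substituent is an aldehyde group, whose carbon bears a hydrogen and a double bond to oxygen. The other is the three-atom chain of C5, N3 and S2, attached to the ring through C5. A single ring carbon lies between the two points of attachment, a meta arrangement. As drawn, C5 and N3 share a triple bond, N3 bears a formal positive charge and S2 a formal negative charge. C5 has N3 and the ring carbon as its neighbours and carries no hydrogen, and S2 has N3 as its sole neighbour.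

The other reactant, `[CH:9]#[CH:4]`, is ethyne: C9 and C4 share a triple bond, each bears one hydrogen, and neither carries a substituent.

The drawn product pairs the two ends of the chain with the two alkyne carbons, C5 with C9 and S2 with C4. C5-N3 and C9-C4, drawn as triple bonds in the reactants, are drawn as bonds of a ring in the product. The benzene ring and the aldehyde group carry no labels, and none of their bonds is among those that change.

The product, `O=Cc1cccc(-[c:5]2[n:3][s:2][cH:4][cH:9]2)c1`, holds a new five-membered ring of C5, N3, S2, C4 and C9, with nitrogen and sulfur as neighbours. In it C5 bears the benzene ring, C9 and C4 each bear their hydrogen, and N3 and S2 are drawn with no formal charge.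

Counted from the separated molecules; in this class two molecules meet at the saddle point; all at B3LYP-D3(BJ)/def2-SVP, geometries and harmonic frequencies too, as ideal gases at 298.15 K and 1 atm each. Added here are the changes in zero-point energy and thermal enthalpy and the entropy term, which is minus the temperature times the change in entropy. In electronic energy 6.2 kcal/mol, in free energy 16.6 kcal/mol: this reaction's correction comes to +10.4 kcal/mol. Two molecules become one unit at the saddle point, so free motion turns into vibration: the entropy term alone comes to +10.4 kcal/mol. 337 reactions of the class are counted: their median correction is +12.0 kcal/mol, and four of five run from +10.6 kcal/mol to +13.8 kcal/mol; here it lies under that range. For a further reaction of the class: its electronic barrier plus 12.0 kcal/mol, margin 1.8 kcal/mol: enough in at least four of five counted reactions. 6.2 kcal/mol plus 12.0 kcal/mol makes 18.2 kcal/mol; computed: 16.6 kcal/mol; the gap, 1.6 kcal/mol, lies inside the margin; the margin is the longer of that range's two sides from the median, so a reaction beyond the end nearer the median can still lie inside it.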